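`C[C:7]1=[CH:3][CH2:8][S:5](=O)(=O)[CH2:9][CH:6]=[C:4]1c1ccc(F)cc1`

The bonds to look at run from S5 to C8 and from S5 to C9, in this reaction: `C[C:7]1=[CH:3][CH2:8][S:5](=O)(=O)[CH2:9][CH:6]=[C:4]1c1ccc(F)cc1>>C/[C:7]([CH:3]=[CH2:8])=[C:4](\c1ccc(F)cc1)[CH:6]=[CH2:9].O=[S:5]=O`. As drawn, from left to right, this step is a cheletropic loss of sulfur dioxide from a 2,7-dihydrothiepine 1,1-dioxide to a hexa-1,3,5-triene whose middle double bond is cis along the chain. In the triene that forms, the chain runs cis through the middle double bond, so the two other groups on that bond, one of them a methyl group, stand cis to each other; whether the bond is labelled E or Z depends only on the priority ranks of its groups. The reactant `C[C:7]1=[CH:3][CH2:8][S:5](=O)(=O)[CH2:9][CH:6]=[C:4]1c1ccc(F)cc1` is a seven-membered ring of C7, C3, C8, S5, C9, C6 and C4. S5 carries two oxygen atoms, each drawn with a double bond, and sits between the methylene carbons C8 and C9. C8 is bonded to C3, and C9 to C6; C3 and C6 carry one hydrogen each. The ring's double bonds are C7-C3 and C4-C6, and a single bond, C7-C4, links them. C7 carries a methyl group, and C4 carries a phenyl ring with a fluorine atom para to the attachment point. Neither C8 nor C9 has any substituent beyond its two hydrogens. C8-S5 and C9-S5 break, and S5 leaves with its two oxygen atoms as `O=S=O`. No bond forms in the drawing. C8-C3 rises to a double bond, C6-C9 rises to a double bond, and C7-C4 rises to a double bond. C3-C7 drops to a single bond, and C4-C6 drops to a single bond. The chain that remains, `[CH2:8]=[CH:3]/[C:7](C)=[C:4](\[CH:6]=[CH2:9])c1ccc(F)cc1`, runs C8, C3, C7, C4, C6, C9 and ends in a methylene carbon at each terminus. One level serves throughout, B3LYP-D3(BJ)/def2-SVP, and the energies are electronic; the geometries are those optimised in the gas phase, and a solvent model enters by single-point energies on them; the zero of every barrier is the reactant at its lowest located minimum. From the gas phase to a conductor-like polarizable continuum model of toluene this step's barrier goes from 22.9 kcal/mol to 23.7 kcal/mol: the change of medium shifts the barrier by +0.8 kcal/mol. With 137 steps of this class counted, the shifts centre on a median of +0.6 kcal/mol, with eight of ten inside +0.1 kcal/mol to +0.8 kcal/mol; this step belongs to those counted and lies at the upper edge of that span. With a further step of the class in view, the class's rule gives that step's barrier in the conductor-like model of toluene as the one in the gas phase plus 0.6 kcal/mol; the margin that goes with the estimate is 0.5 kcal/mol (so far does the span reach from its median); no error of a continuum model is in that margin, only the spread of the shift; with 0.5 kcal/mol of margin on 0.6 kcal/mol, eight cases of ten share the sign of the shift, while its size runs from +0.1 kcal/mol to +0.8 kcal/mol. This step's barrier by the rule is 22.9 kcal/mol plus 0.6 kcal/mol, which is 23.5 kcal/mol, while the conductor-like model of toluene gives 23.7 kcal/mol, so that 0.2 kcal/mol lies between the two, inside the margin; without the 0.6 kcal/mol of the rule the gap is 0.8 kcal/mol. B3LYP-D3(BJ)/def2-SVP puts this step's gas-phase barrier too low: on the same geometries ωB97M-V/def2-TZVP gives 40.0 kcal/mol.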